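In `COc1cccc[n:8]1.C[C:6](=[O:1])[O:7][OH:5]>>COc1cccc[n+:8]1[O-:5].C[C:6]([OH:1])=[O:7]`, the ring nitrogen N8 has two ring carbons beside it, one bearing a methoxy group and the other bearing only hydrogen, while the oxygen O5 at the end of the peracid chain bears H5 and is joined to O7.

The step drawn here, read from left to right, is an oxidation of a pyridine at nitrogen to its N-oxide by a peracid.

On the left stand two molecules. The first, `COc1ccccn1`, is the methoxypyridine, a six-membered ring with one nitrogen. The second, `C[C:6](=[O:1])[O:7][OH:5]`, is peracetic acid, in which the carbon C6 carries a methyl group, a double bond to O1 and a single bond to O7. On the right stand the N-oxide `COc1cccc[n+]1[O-]` and acetic acid `CC(=O)O`.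

Two bonds are new on the product side: N8-O5 and H5-O1. Two are gone: O5-H5 and O5-O7. O5 passes from O7 to N8, and H5 passes from O5 to O1. In the N-oxide, N8 bears a formal positive charge and O5 a formal negative charge. On the acid side, C6-O1 drops to a single bond and O7-C6 rises to a double bond. O1 is now the hydroxyl oxygen of acetic acid, and O7 is its carbonyl oxygen.

By reaction energy is meant the difference between the separate, relaxed molecules of the two sides; both levels are run on one set of geometries, from B3LYP-D3(BJ)/def2-SVP; all energies are electronic energies in the gas phase. At B3LYP-D3(BJ)/def2-SVP this step's reaction energy is -16.3 kcal/mol; at ωB97M-V/def2-TZVP it is -12.2 kcal/mol; the shift is +4.1 kcal/mol. Over 58 counted steps of this class, the same change of level shifts the reaction energy by +4.1 kcal/mol in the median, by +3.8 kcal/mol to +5.0 kcal/mol in eight of ten; this step, one of those counted, lies inside that span. With a further step of this class in hand, the estimate of the reaction energy at ωB97M-V/def2-TZVP is the value at B3LYP-D3(BJ)/def2-SVP plus 4.1 kcal/mol, give or take 0.9 kcal/mol, that span's farthest reach from its median; the margin is on the shift between the two levels alone, not on how accurate either level is. Worked on this step, -16.3 kcal/mol plus 4.1 kcal/mol makes -12.2 kcal/mol: the value at ωB97M-V/def2-TZVP, to the tenth.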